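Question: for the rearrangement `C1CCN([C:4]([CH2:5][CH2:8][CH:6]=[CH2:3])=[CH2:7])C1>>C1CCN([C:4](=[CH2:5])[CH2:7][CH2:3][CH:6]=[CH2:8])C1`, how does the computed barrier depend on the level of theory at which the energy is evaluated?

Answer. One bond has to be made and one has to be broken: C3-C7 forms and C8-C5 breaks. The remaining changes can be read off the drawn structures. C6-C8 rises to a double bond and C5-C4 rises to a double bond. C3-C6 drops to a single bond and C4-C7 drops to a single bond. The pyrrolidine nitrogen stays on C4 throughout, and its ring takes no part in the bond changes. Written without labels, the reactant `C=CCCC(=C)N1CCCC1` and the product `C=CCCC(=C)N1CCCC1` are the same molecule, so the step turns the compound into itself with the carbon atoms exchanged. At the saddle point the reacting atoms C3, C6, C8, C5, C4 and C7 form a ring of six atoms in a chair shape.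

The saddle point and the minima on both sides were optimised at B3LYP-D3(BJ)/def2-SVP in the gas phase. Every other level enters as a single point on those geometries. Two things are open. What does each change of level do to the barrier? How high is the barrier at each level?

A convention is needed before any energy is quoted: energies are given in electronic energy at B3LYP-D3(BJ)/def2-SVP in the gas phase, unless something else is named, and a barrier is counted from the reactant at its lowest located minimum.

The shifts come first, each counted from the level of the geometries. The dispersion term and the basis set are both exchanged in the first case: going from B3LYP-D3(BJ)/def2-SVP to B3LYP/6-31G(d)//B3LYP-D3(BJ)/def2-SVP, in electronic energy in the gas phase, moves the barrier, counted from the reactant at its lowest located minimum, by 0.3 kcal/mol, which counts as about the same. With the dispersion term kept and the same basis set as in the first case, going from B3LYP-D3(BJ)/def2-SVP to B3LYP-D3(BJ)/6-31G(d)//B3LYP-D3(BJ)/def2-SVP, in electronic energy in the gas phase, moves the barrier, counted from the reactant at its lowest located minimum, by 0.7 kcal/mol, which counts as about the same. For the triple-zeta basis set, going from B3LYP-D3(BJ)/def2-SVP to B3LYP-D3(BJ)/def2-TZVP//B3LYP-D3(BJ)/def2-SVP, in electronic energy in the gas phase, raises the barrier, counted from the reactant at its lowest located minimum, by 1.1 kcal/mol.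

Now the barriers themselves, in the same order of levels. At the level of the geometries the calculation finds a barrier of 31.7 kcal/mol in electronic energy above the reactant at its lowest located minimum at B3LYP-D3(BJ)/def2-SVP in the gas phase. The first single point yields a barrier of 32.0 kcal/mol in electronic energy above the reactant at its lowest located minimum at B3LYP/6-31G(d)//B3LYP-D3(BJ)/def2-SVP in the gas phase. The second comes out as a barrier of 31.0 kcal/mol in electronic energy above the reactant at its lowest located minimum at B3LYP-D3(BJ)/6-31G(d)//B3LYP-D3(BJ)/def2-SVP in the gas phase. The third single point leaves the step with a barrier of 32.8 kcal/mol in electronic energy above the reactant at its lowest located minimum at B3LYP-D3(BJ)/def2-TZVP//B3LYP-D3(BJ)/def2-SVP in the gas phase.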